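Student: Which bonds change in `COc1ccc([C:7]2=[C:3](C#N)[C:10](=[O:5])[C:2](=[O:4])[O:6]2)cc1>>COc1ccc([C:7]([C:3](C#N)=[C:10]=[O:5])=[O:6])cc1.[C-:2]#[O+:4]`, and what does the barrier of that step look like?

Tutor: Two bonds have to break, O6-C2 and C2-C10, and no new bond forms. The step drawn here, read from left to right, is a loss of carbon monoxide from a furan-2,3-dione to an alpha-oxoketene. The reactant holds a five-membered ring of O6, C7, C3, C10 and C2. C2 and C10 are bonded to each other, and each bears a carbonyl oxygen: O4 on C2 and O5 on C10. O6 is the ring oxygen, bonded to C2 and C7. C7 carries a phenyl ring with a methoxy group para to C7, and C3 carries a cyano group. With O6-C2 and C2-C10 broken, C2 and O4 leave as carbon monoxide, the second product, drawn with a triple bond, a formal negative charge on C2 and a formal positive charge on O4. The other product is an open chain. In it, O6-C7 rises to a double bond, and C7 becomes a ketone carbon bearing the methoxyphenyl group. C3-C7 drops to a single bond. C10-C3 rises to a double bond, and C10 becomes the ketene carbon, bound to C3 and O5. C3 has three partners in this product: C7, C10 and the carbon of the cyano group. All barriers rest on electronic energies from B3LYP-D3(BJ)/def2-SVP; as its zero a barrier has the reactant at its lowest located minimum; no structure was relaxed in a solvent model: each such model acts on the gas-phase geometries as they are. For this step a barrier of 34.2 kcal/mol in the gas phase stands beside one of 36.1 kcal/mol in a conductor-like polarizable continuum model of toluene, and the shift is +1.9 kcal/mol. With 368 steps of this class counted, the barrier shifts by a median of +1.7 kcal/mol, in eight of ten steps by +0.9 kcal/mol to +2.0 kcal/mol; this step belongs to those counted and lies within that span. If a further step of this class is in question, its barrier in the gas phase plus 1.7 kcal/mol stands for the one in the conductor-like model of toluene, plus or minus 0.8 kcal/mol (so far does the span reach from its median); what the margin covers is the shift's spread among the counted steps, not a model's error. With this step's own numbers the rule reads 34.2 kcal/mol plus 1.7 kcal/mol, or 35.9 kcal/mol; the barrier computed in the conductor-like model of toluene is 36.1 kcal/mol, so that 0.2 kcal/mol lies between the two, inside the margin; without the 1.7 kcal/mol of the rule the gap is 1.9 kcal/mol.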